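`C/C(=C\N)C[C:1](O)=[O:9].[H][H]>>C/C(=C\N)C[CH:1](O)[OH:9]` is the first reaction of this discussion, and `[C-:12]#[O+:3].C[N:6](C)[C:4](=O)NN>>C[N:6](C)[C:12](=[O:3])[C:4](=O)NN` is the second. Both drawings repay a reading atom by atom before any number enters.

The first reaction starts from a carboxylic acid, `C/C(=C\N)C[C:1](O)=[O:9]`, and molecular hydrogen, `[H][H]`. The carboxyl carbon of the acid is C1, and it bears two oxygens: O9, doubly bound, and an unlabelled hydroxyl oxygen. A methylene group joins C1 to a carbon that bears a methyl group and a double bond. The other carbon of that double bond carries an amino group. The two atoms of the hydrogen molecule are named Ha and Hb.

Four bonds change. C1-Hb forms and O9-Ha forms. Ha-Hb breaks. C1-O9 drops to a single bond. The hydrogen molecule is thus split across the carbonyl group, one atom going to carbon and the other to oxygen. The methyl group, the methylene group, the double bond and the amino group stand in the product exactly as in the acid, and the hydroxyl group on C1 stays in place. The product, `C/C(=C\N)C[CH:1](O)[OH:9]`, holds something absent from the start: a carbon, C1, with two hydroxyl groups and a hydrogen. In the calculation C1, O9, Ha and Hb form a ring of four atoms at the transition state.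

All barriers here stand at ωB97M-V/def2-TZVP on geometries from B3LYP-D3(BJ)/def2-SVP in the gas phase; each barrier is counted from the separated molecules. Temperature 298.15 K; zero-point and thermal terms from a frequency calculation at B3LYP-D3(BJ)/def2-SVP. The barrier of the first reaction, kind by kind, in kcal/mol: 69.9 (electronic energy), 71.7 (with zero-point energy), 69.8 (enthalpy), 79.4 (free energy, harmonic, 1 atm), 77.1 (free energy, low modes after Grimme, 1 M).

The second reaction starts from carbon monoxide, `[C-:12]#[O+:3]`. The drawing gives C12 a negative and O3 a positive formal charge, with a triple bond between them. The other reactant, `C[N:6](C)[C:4](=O)NN`, has a carbonyl carbon, C4, that carries a dimethylamino nitrogen, N6, and a hydrazine chain of two nitrogens.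

C12-C4 forms and N6-C12 forms. N6-C4 breaks. The bond C12-O3 is drawn triple in carbon monoxide and double in the product. In the product, `C[N:6](C)[C:12](=[O:3])[C:4](=O)NN`, C12 stands between N6 and C4. The dimethylamino nitrogen is now bound to C12, with its two methyl groups still on it, and the hydrazine chain and the unlabelled carbonyl oxygen remain on C4. The product carries two carbonyl groups on adjacent carbons, and the formal charges of the drawn carbon monoxide are gone. At the transition state three of the four named atoms form a ring, and a bond that changes lies outside it.

For the second reaction, in kcal/mol: 65.1 in electronic energy, 65.7 with zero-point energy, 64.6 as an enthalpy, 76.1 as a free energy (harmonic, 1 atm), 74.4 as a free energy (low modes after Grimme, 1 M).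

From 1 atm to 1 M both free-energy barriers fall by 1.9 kcal/mol at 298.15 K (RT ln 24.46): in each reaction two molecules become one saddle point. The low modes' treatment after Grimme moves the first reaction's barrier by -0.4 and the second's by +0.2 kcal/mol in the last step, apart from the standard state.

Read next to each other, the two drawings share their bookkeeping: in each, two bonds form and one breaks, and a carbon-oxygen bond has one bond fewer on the right of the arrow than on the left. What is built differs. The acid keeps its heavy-atom skeleton as drawn and takes up hydrogen at C1 and O9. In the other drawing the heavy-atom skeleton is rearranged: a nitrogen changes the carbon it is bound to, and a new carbon-carbon link appears. The hydrogens on the hydrazine chain and on the methyl groups stand untouched on both sides of that arrow. In the acid the amino nitrogen lies outside the bonds that change. In the second drawing N6 is an atom at which one bond forms and another breaks. Set side by side, the drawings part at the bonds that change: one or more of the bonds that form or break in the first reaction end at a hydrogen atom, in the second reaction none does; both start from two molecules and end as one; the two are paired because their electronic barriers lie within 5.0 kcal/mol, their heavy atoms within three, they share no molecule and are not of one class.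

In electronic energy the first reaction's barrier is the higher by 4.8 kcal/mol, in free energy (low modes after Grimme, 1 M) by 2.7 kcal/mol: the gap has shrunk by 2.1 kcal/mol. Step by step, the first reaction's barrier less the second's changes by +1.2 with zero-point energy, by -0.8 on the way to enthalpy, by -1.9 on the way to free energy and by -0.6 kcal/mol in the last step; a plus raises the first reaction's barrier against the second's. The largest of the four parts is that of the step to free energy; that step leads in 42 of every 100 pairs of this kind (a hydrogen at the changing bonds in one reaction alone; both from two molecules to one) chosen as this one is, computed alike, in which one step leads at all; what the step to free energy gives, zero-point energy takes back in part. From enthalpy to free energy (harmonic, 1 atm) the second reaction's barrier shifts by +11.5 and the first reaction's by +9.6 kcal/mol; 1.9 kcal/mol lies between the two steps, and the higher one is the second reaction's. The first reaction's step from enthalpy to free energy (harmonic, 1 atm), +9.6 kcal/mol, by its parts: +8.3 from translation, +0.9 from rotation, +0.4 kcal/mol from vibrations. The second reaction's step from enthalpy to free energy (harmonic, 1 atm), +11.5 kcal/mol, by its parts: +10.5 from translation, +2.9 from rotation, -1.9 kcal/mol from vibrations. The gap between the two steps comes from the motion of whole molecules (translation and rotation), 4.2 kcal/mol; 2.3 kcal/mol of it is taken back by the vibrations; the larger of the two differences comes from the motion of whole molecules in 82 of 100 pairs of this kind in which this step leads. In 67 of 100 pairs of this kind the zero-point step is the lower where a hydrogen is among the atoms whose bonds form or break; in this pair it is the other way round; here every pair of the kind is counted, whichever step leads, and only the two zero-point steps are compared.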